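In this drawing I look at two carbonyl groups and a ketene: `Fc1cc(F)cc([C:8]([CH:3]=[C:5]=[O:1])=[O:4])c1.C1C[C:2](=[O:6])C1>>Fc1cc(F)cc([C:8]2=[CH:3][C:5](=[O:1])[O:6][C:2]3(CCC3)[O:4]2)c1`. On the left partner, C3 carries one hydrogen and stands between the ketene carbon C5 and the carbonyl carbon C8, which is double-bonded to O4. The ketene unit is C3, C5 and O1, joined by two double bonds in a row. C8 also holds an aryl ring with two fluorines, both meta to C8. The right partner is plain: a four-membered carbon ring whose C2 carries the ketone oxygen O6, with a ring methylene group on each side of C2.

Now count what the product needs. Every atom of both partners turns up in the product, and nothing leaves. Two bonds form, O4-C2 and C5-O6. Walking round the product from C8 gives C3, C5, O6, C2, O4 and back to C8, a ring of six atoms. C2 is a spiro carbon in the product, shared by that ring and the four-membered ring, and it holds O4 and O6 by single bonds. C5 carries both O1 and O6 in the product, as the carbon of a ring ester. C8 holds the aryl ring, O4 and C3. The bonds in between change to match: C8-C3 rises to a double bond, O4-C8 drops to a single bond, C3-C5 drops to a single bond, and C2-O6 drops to a single bond. The hydrogen on C3 stays where it is, so no proton moves in this step. The fluorines and the methylene groups of the four-membered ring take part in none of these changes.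

Each number in a solvent rests on single points at the gas-phase geometries, in electronic energy at B3LYP-D3(BJ)/def2-SVP, and is set against the gas phase; the barrier is counted from the complex of the two partners; up to 0.5 kcal/mol counts as about the same. In the calculation, this ring closure has a barrier of 6.1 kcal/mol in the gas phase. For acetonitrile, the conductor-like model raises the barrier by 1.1 kcal/mol; SMD raises it by 0.6 kcal/mol. For toluene, the conductor-like model raises the barrier by 0.6 kcal/mol; SMD raises it by 0.2 kcal/mol: the second counts as about the same as in the gas phase. Between the two solvents in the conductor-like model the barrier differs by 0.5 kcal/mol, which counts as about the same. The charges are IAO charges. The labelled atoms are C8 and O4 of the aroyl carbonyl, C3, C5 and O1 of the ketene, and C2 and O6 of the ketone; at them O4-C2 and C5-O6 form, C8-C3 rises to a double bond, O4-C8 drops to a single bond, C3-C5 drops to a single bond, and C2-O6 drops to a single bond. The labelled atoms bear about as much charge, whatever its sign, at the transition state as at the reactant end of the path. Of every 100 steps computed alike whose labelled atoms bear about as much charge, signs aside, at the transition state, acetonitrile in the conductor-like model lowers the barrier in 47, leaves it about the same in 35 and raises it in 18: this step is one of the 18 with the higher barrier; in SMD acetonitrile raises this step's barrier.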